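`COC(OC)/[CH:4]=[CH:7]/[CH:1]=[CH:5]\[CH:6]=[C:8]=O`

Which bonds have to be made and broken between C4 and C8 in `COC(OC)/[CH:4]=[CH:7]/[CH:1]=[CH:5]\[CH:6]=[C:8]=O>>COC(OC)[C@@H:4]1[CH:7]=[CH:1][CH:5]=[CH:6][C:8]1=O`? As drawn, from left to right, this step is a six-electron ring closure of a dienylketene to a cyclohexa-2,4-dienone. Only one bond forms, C8-C4, and no bond breaks outright. What does the reactant look like? You have an open chain of six carbons, running C4, C7, C1, C5, C6, C8. At one end stands the ketene: C8 holds the oxygen by a double bond and is doubly bonded to C6. At the other end stands C4, which carries one hydrogen and the dimethoxymethyl group and is doubly bonded to C7. What happens to the bonds in between? C8-C6, C5-C1 and C7-C4 each drop to a single bond, while C6-C5 and C1-C7 each rise to a double bond. What is new in the product? A six-membered carbon ring, closed by C8-C4. C8 is now a ketone carbon, bonded to C4, C6 and its oxygen. C4 is now a saturated stereocentre, bearing its hydrogen, the dimethoxymethyl group, C7 and C8. On geometries from B3LYP-D3(BJ)/def2-SVP throughout: electronic energies in the gas phase, with barriers from the reactant at its lowest located minimum. -0.6 kcal/mol: by so much this step's barrier moves from M06-2X/def2-TZVP, 11.9 kcal/mol, to ωB97M-V/def2-TZVP, 11.3 kcal/mol. Its class, 115 steps computed alike, has a median of -0.7 kcal/mol for that change, with eight of ten from -1.1 kcal/mol to -0.4 kcal/mol: this step lies inside that span. For a next step computed alike expect the barrier at ωB97M-V/def2-TZVP within 0.4 kcal/mol of its barrier at M06-2X/def2-TZVP plus the class's median: the sum lay that near in eight of ten or more of the steps counted. This step's own barriers, 11.9 kcal/mol at M06-2X/def2-TZVP and 11.3 kcal/mol at ωB97M-V/def2-TZVP, differ by 0.6 kcal/mol; the sum with the median, 11.2 kcal/mol, is 0.1 kcal/mol off, within the allowance. This step is itself among the 115 steps counted.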